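In `O=[C:8]=[C:6](Cl)Cl.CC[C:5]#[C:1]OC(=O)OC>>CC[C:5]1=[C:1](OC(=O)OC)[C:8](=O)[C:6]1(Cl)Cl`, the bonds to be made are C6-C5 and C8-C1, and no bond breaks.

As drawn, from left to right, this step is a [2+2] cycloaddition of a ketene with an alkyne to a cyclobutenone.

Partner A is `O=[C:8]=[C:6](Cl)Cl`, which bears C6 and C8, and partner B is `CC[C:5]#[C:1]OC(=O)OC`, which bears C1 and C5.

In partner A, C6 carries two chlorine atoms and C8 carries a doubly bonded oxygen; C6-C8 is drawn double here and single in the product. In partner B, C5 carries an ethyl group and C1 carries the oxygen of the carbonate group; C1-C5 is drawn triple here and double in the product. The new bond C6-C5 therefore joins the carbon with the two chlorines to the carbon with the ethyl group. The new bond C8-C1 joins the carbon with the doubly bonded oxygen to the carbon with the carbonate oxygen. The product contains a four-membered ring.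

Three questions are open from the drawing. Do the two new bonds take shape at one pace? Where between reactant and product does the transition state lie? Which partner gives electrons to the other?

The saddle point shows lengths of 2.95 Å for C6-C5 and 1.95 Å for C8-C1 at the transition state. To follow the bonds further, by bond order is meant the Wiberg bond order in the IAO basis, by charge the IAO charge, at B3LYP-D3(BJ)/def2-SVP. The optimised structure has C8-C1 with a bond order of 0.35 at the transition state and C6-C5 with a bond order of 0.06. At the transition state, C6-C5 is less advanced than C8-C1. In terms of progress, C8-C1 has made 35% of its change in bond order at the transition state, while C6-C5 has made 6% of its change in bond order. On the position along the path, the transition state is early, and the two forming bonds have made 20% of their change in bond order on average at the transition state.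

As for the electrons, partner B has given up 0.26 e of charge at the transition state, and partner A has taken up 0.26 e of charge at the transition state.

The energies remain. In what comes now, unless something else is named, an energy here is a free energy (low modes after Grimme, 1 atm) at ωB97M-V/def2-TZVP on geometries from B3LYP-D3(BJ)/def2-SVP in the gas phase and a barrier is counted from the separated molecules. How high is the step? The calculation gives a barrier of 25.1 kcal/mol at ωB97M-V/def2-TZVP//B3LYP-D3(BJ)/def2-SVP in the gas phase, in free energy (low modes after Grimme, 1 atm), above the separated molecules.

What does it cost to bend each partner into shape, and what do the two partners regain from each other? In the calculation, the 17.8 kcal/mol of electronic energy to distort partner A, the 5.0 kcal/mol of electronic energy to distort partner B and the electronic interaction energy of -16.2 kcal/mol between them add up to the barrier of 6.6 kcal/mol in electronic energy above the separated molecules at B3LYP-D3(BJ)/def2-SVP in the gas phase.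

Where does the step end? The computed end point is a reaction energy of -50.6 kcal/mol at ωB97M-V/def2-TZVP//B3LYP-D3(BJ)/def2-SVP in the gas phase, in free energy (low modes after Grimme, 1 atm), between the separate, relaxed molecules of the two sides.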